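Faced with `COCc1ccc[n:3]c1.C1C[CH:5]([Br:4])C1>>COCc1ccc[n+:3]([CH:5]2CCC2)c1.[Br-:4]`, the forecaster thought of the lone pair on N3 reaching C5 from the side opposite Br4. The step drawn here, read from left to right, is a Menshutkin-type alkylation of an azine at nitrogen by an alkyl halide. Partner A is `COCc1ccc[n:3]c1`, which bears N3, and partner B is `[Br:4][CH:5]1CCC1`, which bears Br4 and C5. Partner A has a six-membered ring with a methoxymethyl group on it, and partner B has a four-membered ring. In the drawing N3-C5 forms and C5-Br4 breaks. N3 ends with a formal positive charge, and the bromine leaves as bromide.

How willing should the nitrogen be? The forecaster reasoned that the methoxymethyl group would withdraw electrons only weakly through a saturated carbon. It reasoned that N3 would then be a reasonable nucleophile but not a strong one, and that it would be slightly weaker than the nitrogen of an unsubstituted pyridine.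

How willing should the carbon be? The forecaster reasoned that a secondary centre would slow the approach from the back. C5 should flatten toward a trigonal arrangement on the way to the saddle point, and the compressed ring angle should make that flattening costly. Bromide should be a good leaving group, and it should repay part of that cost. The forecaster concluded with one figure for the barrier above the complex of the two partners.

What shape should the saddle point take? The forecaster pictured both partial bonds as moderately stretched. N3-C5 should remain longer than a formed bond, and C5-Br4 should stretch past its normal value. The forecaster guessed a figure for each of the two lengths. The forecaster reasoned that the medium would stabilise the separating charges, and that the saddle point would then sit near the middle of the path.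

How high is the climb in the calculation? What follows is electronic energy at ωB97M-V/def2-TZVP on geometries from B3LYP-D3(BJ)/ma-def2-SVP (with p functions on hydrogen) in a conductor-like polarizable continuum model of acetonitrile wherever nothing else is named, with each barrier counted from the complex of the two partners; the geometries were optimised in that medium too. The cost can be split between the two partners and the contact between them. The 0.4 kcal/mol of electronic energy to distort partner A, the 22.3 kcal/mol of electronic energy to distort partner B and the electronic interaction energy of -7.6 kcal/mol between them add up to the barrier of 15.1 kcal/mol in electronic energy above the separated molecules at B3LYP-D3(BJ)/ma-def2-SVP (with p functions on hydrogen) in a conductor-like polarizable continuum model of acetonitrile. The step itself comes out with a barrier in electronic energy above the complex of the two partners at ωB97M-V/def2-TZVP//B3LYP-D3(BJ)/ma-def2-SVP (with p functions on hydrogen) in a conductor-like polarizable continuum model of acetonitrile that comes to 25.8 kcal/mol. The blind forecast of 28.0 kcal/mol for the barrier in electronic energy above the complex of the two partners at ωB97M-V/def2-TZVP//B3LYP-D3(BJ)/ma-def2-SVP (with p functions on hydrogen) in a conductor-like polarizable continuum model of acetonitrile was 2.2 kcal/mol too high. The path closes with a reaction energy of -18.9 kcal/mol in electronic energy between the minima at the two ends of the path at ωB97M-V/def2-TZVP//B3LYP-D3(BJ)/ma-def2-SVP (with p functions on hydrogen) in a conductor-like polarizable continuum model of acetonitrile.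

What do the two bonds look like at the saddle point? The calculation locates that saddle point with a single imaginary frequency of 373i cm-1. Of the stretching of the two forming and breaking bonds in the imaginary mode, N3-C5 makes up 51%. The bond to the bromine opens at C5-Br4 at 1.99 Å at the reactant end of the path. The optimised saddle point has C5-Br4 at 2.61 Å at the transition state. The forecast of 2.45 Å for C5-Br4 was 0.16 Å too short.

The bond to the nitrogen settles at N3-C5 at 1.48 Å at the product end of the path. Back at the saddle point, the optimised structure shows N3-C5 at 2.36 Å at the transition state. The forecast of 2.10 Å for N3-C5 was 0.26 Å too short.

Where does the charge go on the way there? Bond orders are Wiberg bond orders in the IAO basis and charges are IAO charges, at B3LYP-D3(BJ)/ma-def2-SVP (with p functions on hydrogen). The bromine atom carries -0.16 e on Br4 at the reactant end of the path and then -0.68 e on Br4 at the transition state. Partner A has given up 0.18 e of charge at the transition state, and partner B has taken up 0.18 e of charge at the transition state.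

How far has each bond come? Bond orders give N3-C5 with a bond order of 0.23 at the transition state and C5-Br4 with a bond order of 0.41. In terms of progress, N3-C5 has covered 24% of the way to its product bond order, and C5-Br4 has covered 56% of the way to its product bond order. On average the two forming and breaking bonds stand at 40% of their change in bond order. The blind forecast that the transition state would be central holds: the saddle point is central.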